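The forecaster could see the drawn structures, the list of changing bonds and what was asked. It could see no geometry, no energy and no bond order from any calculation.

What do the structures say? The reactant is `C[C:2](C)(O)[C:9](C)(C)[NH:3][CH:1]=O`. The carbon C2 bears two methyl groups and a hydroxyl group and is bonded to C9. The carbon C9 bears two methyl groups and the nitrogen N3, and N3 bears the formyl carbon C1. The products are `C[C:2](C)(O)[CH:1]=O` and `C[C:9](C)=[NH:3]`. Between reactant and products C2-C1 forms, C2-C9 breaks and N3-C1 breaks, while C9-N3 rises to a double bond. The four reacting atoms make up a ring of four atoms at the transition state.

How high did the forecaster expect the barrier to be? The forecaster reasoned that an exchange of sigma bonds in a ring of four atoms, with no good orbital assistance, should be very costly. It reasoned that a strengthened amide bond from carbon to nitrogen would have to be given up as well as a bond between two quaternary carbons. The forecaster thought that the bond between the quaternary carbons should be somewhat weakened, which would help a little. It expected the hydroxyl group to stabilise whatever cationic or radical character might develop at C2. It expected the lone pair on nitrogen to push toward C9. The forecaster argued that the formyl carbon's pi-acceptor orbital should make the shift cheaper than that of an alkyl group.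

What lengths did it expect? The forecaster pictured C2-C9 as strongly stretched at the transition state, with C2 expected to be almost detached from C9. The forming C2-C1 bond should still be long, the forecaster reasoned, because the acyl group would sit between N3 and C2.

Where did it place the transition state? The forecaster thought that the cleavage of C2-C9 could speak for a somewhat late structure. It judged the forming bond to be still incomplete, so that it expected a central position overall.

The saddle point and the energies are the RGD1 data set's: electronic energies at B3LYP-D3/TZVP in the gas phase, each side as the set optimised it, each molecule on its own. The set assigned the saddle point to this reaction with a trained classifier and reports no path followed from it at a DFT level. Bond orders (Wiberg, IAO basis) and IAO charges are ours, at B3LYP-D3(BJ)/def2-SVP on the set's geometries.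

How long is the forming bond? The optimised saddle point has C2-C1 at 2.22 Å at the transition state. On this distance: the forecast of 2.10 Å for C2-C1 is 0.12 Å shorter than the calculated value and counts as a hit.

And the breaking carbon-carbon bond? The same structure shows C2-C9 at 2.67 Å. The forecast of 2.40 Å for C2-C9 is 0.27 Å shorter than the calculated value. The third changing distance appears as N3-C1 at 1.55 Å.

How far has each bond come? In shares of the change in bond order, C2-C9 stands at 80% of its change in bond order, and C2-C1 stands at 40% of its change in bond order. For the bond from nitrogen to the formyl carbon, N3-C1 stands at 37% of its change in bond order. On average the three forming and breaking bonds stand at 52% of their change in bond order. As to the position of the saddle point, the blind forecast that the transition state would be central holds: the saddle point is central.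

What do the energies come to? The two sides differ by a reaction energy that comes to 24.3 kcal/mol. For the back reaction there is a 64.3 kcal/mol reverse barrier above the separate products. In the forward direction the calculation finds a barrier of 88.6 kcal/mol above the reactant. Set against this number, the blind forecast of 88.0 kcal/mol for the barrier lies 0.6 kcal/mol under the calculated value and counts as a hit.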